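In `CCC/C(C)=[C:9]1\[CH2:4][C:8](=O)[O:3]1>>CCCC(C)=[C:9]=[CH2:4].O=[C:8]=[O:3]`, the bonds that have to be broken are C4-C8 and O3-C9, and no bond has to be made between atoms that were apart.

As drawn, from left to right, this step is a loss of carbon dioxide from a 4-alkylidene beta-lactone to an allene.

What do these two bonds hold together in the reactant? Both belong to a four-membered ring, which runs C9, C4, C8, O3 and back to C9. C4-C8 and O3-C9 lie opposite each other in that ring.

What sits at the reacting atoms? C4 is a methylene carbon with two hydrogens. C8 is the carbonyl carbon, with a double bond to an oxygen outside the ring. O3 is the ring oxygen, joined to C8 and C9. C9 bears no hydrogen and has a double bond outside the ring to a carbon that carries a methyl and a propyl group.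

What is new in the products? C4-C9 rises to a double bond, which leaves C9 with two double bonds and makes C4 a methylene end. C8-O3 rises to a double bond, and C8 leaves as carbon dioxide, bearing two double bonds to oxygen.

Gas phase, electronic energies, barriers from the reactant at its lowest located minimum; the geometries come from B3LYP-D3(BJ)/def2-SVP.

At B3LYP-D3(BJ)/def2-SVP this step's barrier is 45.1 kcal/mol, at B3LYP-D3(BJ)/def2-TZVP 41.1 kcal/mol: a move by -4.0 kcal/mol.

For that change the class's median is -3.6 kcal/mol over 60 steps computed alike; eight of ten lie between -4.1 kcal/mol and -2.8 kcal/mol; this step lies inside that span.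

What carries over to a next step computed alike is the barrier at B3LYP-D3(BJ)/def2-SVP plus the class's median, with an allowance of 0.8 kcal/mol, as an estimate of the barrier at B3LYP-D3(BJ)/def2-TZVP: eight of ten or more of the counted steps lay inside.

Two distances for this step: 4.0 kcal/mol between its barriers at B3LYP-D3(BJ)/def2-SVP and at B3LYP-D3(BJ)/def2-TZVP as they stand, 0.4 kcal/mol once the median is added (41.5 kcal/mol): the latter is within the allowance.

This step is one of the 60 steps counted. On the same geometries the more reliable ωB97M-V/def2-TZVP gives this step a barrier of 48.6 kcal/mol.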